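`CC(C)(C)[N+:2](=[CH2:6])[O-:3].C[C:4]#[CH:7]>>CC(C)(C)[N:2]1[CH2:6][C:4](C)=[CH:7][O:3]1`

`CC(C)(C)[N+:2](=[CH2:6])[O-:3].OC[C:4]#[CH:7]>>CC(C)(C)[N:2]1[CH2:6][C:4](CO)=[CH:7][O:3]1`

The two reactions shown share their class: either one, taken from left to right as drawn, is a 1,3-dipolar cycloaddition of a nitrone to an alkyne.

The single change between the two reactions is the group on C4: a methyl group in the methyl member, a hydroxymethyl group in the hydroxymethyl member. The left-hand side of each reaction holds two separate molecules. One is common to both members: the nitrone, in which N2 carries a tert-butyl group, a double bond to the methylene carbon C6 and a single bond to O3, with a formal positive charge on N2 and a formal negative charge on O3. The other is the alkyne, with its triple bond C4-C7; the terminal carbon C7 bears a hydrogen. The right-hand side of each reaction holds one molecule, a five-membered ring of N2, C6, C4, C7 and O3, which carries no formal charges. This side has two bonds that the left-hand side lacks: C6-C4 and O3-C7. C6-N2 drops to a single bond, and C4-C7 is a double bond on the right-hand side. The changed group sits directly on C4 on both sides, an atom whose bonds change: an alkyne carbon on the left, a ring carbon on the right. In the hydroxymethyl member, its hydroxyl oxygen stands further off, on the carbon attached to C4.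

Either member's reaction energy is a difference between the separate, relaxed molecules of the two sides: right-hand side less left-hand side; structures are not part of the comparison: reactants and products are those optimised at B3LYP-D3(BJ)/def2-SVP for both levels; reaction energies are ranked with their signs, the more negative being the lower, and not ranked at 1.0 kcal/mol or less apart; the four reaction energies are electronic energies, computed for the gas phase. Taken at B3LYP-D3(BJ)/def2-SVP, the reaction energy is -47.1 kcal/mol in the methyl member's case and -51.3 kcal/mol in the hydroxymethyl member's: a difference of 4.2 kcal/mol, and the hydroxymethyl member lies lower. The methyl member's reaction energy at B3LYP-D3(BJ)/def2-TZVP amounts to -40.1 kcal/mol, the hydroxymethyl member's to -43.8 kcal/mol, so that the hydroxymethyl member lies 3.7 kcal/mol lower. The difference, the hydroxymethyl member's reaction energy less the methyl member's, is itself a reaction energy: that of a formal exchange, the hydroxymethyl member's reaction run forwards and the methyl member's run backwards. As the level changes, the methyl member's reaction energy shifts by +7.0 kcal/mol, the hydroxymethyl member's by +7.5 kcal/mol; the difference between the two changes by 0.5 kcal/mol, from -4.2 kcal/mol to -3.7 kcal/mol. The count for this class covers 482 pairs built from 461 reactions: by size, reaction energies shift by 7.5 kcal/mol in the median and differences change by 0.6 kcal/mol; eight in ten differences change by no more than 1.1 kcal/mol; for the 315 pairs that can be ranked at B3LYP-D3(BJ)/def2-SVP, the ranking at B3LYP-D3(BJ)/def2-TZVP is the same in 285, reversed in none and too close to call in 30; the pairs counted for the class include this pair. For one more pair from the class, estimate the difference at B3LYP-D3(BJ)/def2-TZVP by the one at B3LYP-D3(BJ)/def2-SVP; eight times out of ten the two lie within 1.1 kcal/mol; the ranking is kept in 285 of 315 ranked pairs; for a single reaction energy the median shift is 7.5 kcal/mol: at least twice a difference's 0.6 kcal/mol; agreement between the two settings is counted; the accuracy of either level is a separate matter. This pair: a change of 0.5 kcal/mol in the difference, within the 1.1 kcal/mol that covers eight pairs in ten; and the hydroxymethyl member keeps the lower reaction energy from B3LYP-D3(BJ)/def2-SVP to B3LYP-D3(BJ)/def2-TZVP.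

How often such an estimate holds was counted on some computed cases of the class; for further cases it may hold less often.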